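`CS/[CH:2]=[CH:3]/[CH:9]=[CH2:7].FC(F)[CH:4]=[O:6]`

Notes to self on this step. A methylthio group sits on C2, one end of the diene chain C2, C3, C9, C7, and the other end, C7, is a bare methylene. The aldehyde carbon C4 carries a difluoromethyl group and is double-bonded to O6. As drawn: `CS/[CH:2]=[CH:3]/[CH:9]=[CH2:7].FC(F)[CH:4]=[O:6]>>CS[C@@H:2]1[CH:3]=[CH:9][CH2:7][C@H:4](C(F)F)[O:6]1`. C7-C4 forms and C2-O6 forms, and the product has a six-membered ring. C9-C3 rises to a double bond. C7-C9, C3-C2 and C4-O6 each drop to a single bond.

The step drawn here, read from left to right, is a hetero-Diels-Alder reaction of a diene with a heterodienophile.

The forecaster reasoned that the methylthio group would push electron density into the diene. It also reasoned that the difluoromethyl group would make C4 strongly electrophilic. With partners this well matched, the barrier should lie below what an unactivated carbonyl partner would give. The forecaster argued that it should stay above a comparable all-carbon pairing, since carbonyl oxygen would be a reluctant pi partner. On the overall energy, the forecaster pictured two pi bonds traded for two new sigma bonds. It expected the strong carbonyl pi bond to cost some driving force, and it expected the carbon bearing sulfur and oxygen to give some back.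

So how high is the saddle point? Energies are given in electronic energy at ωB97M-V/def2-TZVP//B3LYP-D3(BJ)/def2-SVP in the gas phase and a barrier is counted from the separated molecules, unless something else is named. The calculation gives a barrier that comes to 13.2 kcal/mol in electronic energy above the separated molecules at ωB97M-V/def2-TZVP//B3LYP-D3(BJ)/def2-SVP in the gas phase. The blind forecast of 19.0 kcal/mol for the barrier in electronic energy above the separated molecules at ωB97M-V/def2-TZVP//B3LYP-D3(BJ)/def2-SVP in the gas phase proved 5.8 kcal/mol too high.

Now the same saddle point, one kind of energy at a time. The first stop is a barrier that comes to 15.6 kcal/mol in electronic energy with zero-point energy above the separated molecules at ωB97M-V/def2-TZVP//B3LYP-D3(BJ)/def2-SVP in the gas phase. Next comes a barrier that comes to 14.4 kcal/mol in enthalpy above the separated molecules at ωB97M-V/def2-TZVP//B3LYP-D3(BJ)/def2-SVP in the gas phase.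

The free energy of activation is the free-energy gap between the saddle point and the separated molecules, the quantity that goes into a rate expression.

Here the ladder reaches a barrier that comes to 29.7 kcal/mol in free energy (harmonic, 1 atm) above the separated molecules at ωB97M-V/def2-TZVP//B3LYP-D3(BJ)/def2-SVP in the gas phase. As a shift, going from electronic energy to free energy (harmonic, 1 atm) at B3LYP-D3(BJ)/def2-SVP in the gas phase raises the barrier, counted from the separated molecules, by 16.5 kcal/mol. Treating the low modes differently gives a barrier that comes to 30.1 kcal/mol in free energy (low modes after Grimme, 1 atm) above the separated molecules at ωB97M-V/def2-TZVP//B3LYP-D3(BJ)/def2-SVP in the gas phase. Changing the standard state on the harmonic number gives a barrier that comes to 27.8 kcal/mol in free energy (harmonic, 1 M) above the separated molecules at ωB97M-V/def2-TZVP//B3LYP-D3(BJ)/def2-SVP in the gas phase. Both changes at once give a barrier that comes to 28.2 kcal/mol in free energy (low modes after Grimme, 1 M) above the separated molecules at ωB97M-V/def2-TZVP//B3LYP-D3(BJ)/def2-SVP in the gas phase.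

Now, where the step leads. The path has a -27.9 kcal/mol reaction energy in electronic energy between the minima at the two ends of the path at ωB97M-V/def2-TZVP//B3LYP-D3(BJ)/def2-SVP in the gas phase. The geometry level has a -26.0 kcal/mol reaction energy in electronic energy between the minima at the two ends of the path at B3LYP-D3(BJ)/def2-SVP in the gas phase. The relaxed partners have a -34.3 kcal/mol reaction energy in electronic energy between the separate, relaxed molecules of the two sides at ωB97M-V/def2-TZVP//B3LYP-D3(BJ)/def2-SVP in the gas phase. The blind forecast of -20.0 kcal/mol for the reaction energy in electronic energy between the separate, relaxed molecules of the two sides at ωB97M-V/def2-TZVP//B3LYP-D3(BJ)/def2-SVP in the gas phase proved 14.3 kcal/mol too high.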